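Start with what each partner carries. In `Cl/[CH:5]=[CH:2]/[CH:4]=[CH2:7]` a chlorine sits on C5 at one end of the chain, and C7 at the other end is a bare methylene. In `O=C[C:3](Cl)=[CH2:9]` C3 bears both a chlorine and the formyl group, and its neighbour C9 is a bare methylene. The whole change is drawn as `Cl/[CH:5]=[CH:2]/[CH:4]=[CH2:7].O=C[C:3](Cl)=[CH2:9]>>O=C[C@:3]1(Cl)[C@H:5](Cl)[CH:2]=[CH:4][CH2:7][CH2:9]1`. Two bonds form, C5-C3 and C7-C9, so a six-membered ring closes with chlorine on both C5 and C3. C4-C2 rises to a double bond, while C2-C5, C7-C4 and C9-C3 each drop to a single bond. The step drawn here, read from left to right, is a Diels-Alder reaction. The saddle point discussed here is endo, with formyl as the reference group, and s-cis.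

The forecaster reasoned that the chlorine on C5 and the joining of two substituted carbons should push the barrier above that of a plain parent pair. It expected the formyl group and chlorine on C3 to offset part of that push. The forecaster reasoned that two new sigma bonds in place of two pi bonds should release a lot of energy. It expected the neighbouring chlorines and the lost conjugation of the starting molecules to hand part of that back.

Now for the numbers. What follows is electronic energy at ωB97M-V/def2-TZVP on geometries from B3LYP-D3(BJ)/def2-SVP in the gas phase, with each barrier counted from the separated molecules, wherever nothing else is named. The calculation gives a barrier of 15.1 kcal/mol in electronic energy above the separated molecules at ωB97M-V/def2-TZVP//B3LYP-D3(BJ)/def2-SVP in the gas phase. The blind forecast of 21.0 kcal/mol for the barrier in electronic energy above the separated molecules at ωB97M-V/def2-TZVP//B3LYP-D3(BJ)/def2-SVP in the gas phase lies 5.9 kcal/mol over the calculated value.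

The same saddle point carries other numbers too. Next in line comes a barrier of 17.1 kcal/mol in electronic energy with zero-point energy above the separated molecules at ωB97M-V/def2-TZVP//B3LYP-D3(BJ)/def2-SVP in the gas phase. Enthalpy gives a barrier of 16.3 kcal/mol in enthalpy above the separated molecules at ωB97M-V/def2-TZVP//B3LYP-D3(BJ)/def2-SVP in the gas phase. Harmonic free energy gives a barrier of 30.0 kcal/mol in free energy (harmonic, 1 atm) above the separated molecules at ωB97M-V/def2-TZVP//B3LYP-D3(BJ)/def2-SVP in the gas phase. Treating the low modes after Grimme gives a barrier of 30.8 kcal/mol in free energy (low modes after Grimme, 1 atm) above the separated molecules at ωB97M-V/def2-TZVP//B3LYP-D3(BJ)/def2-SVP in the gas phase. The standard state of a free energy for dissolved species is a fixed concentration of unit molarity for each species, in place of a fixed gas pressure. On that footing the harmonic treatment has a barrier of 28.2 kcal/mol in free energy (harmonic, 1 M) above the separated molecules at ωB97M-V/def2-TZVP//B3LYP-D3(BJ)/def2-SVP in the gas phase. The Grimme treatment has a barrier of 28.9 kcal/mol in free energy (low modes after Grimme, 1 M) above the separated molecules at ωB97M-V/def2-TZVP//B3LYP-D3(BJ)/def2-SVP in the gas phase.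

Now keep the structures and change the method. One set of structures, the saddle point and the minima on both sides as optimised at B3LYP-D3(BJ)/def2-SVP, gives a barrier in electronic energy above the separated molecules in the gas phase of 6.7 kcal/mol at B3LYP-D3(BJ)/def2-SVP, 7.2 kcal/mol at B3LYP-D3(BJ)/6-31G(d), 10.6 kcal/mol at B3LYP-D3(BJ)/def2-TZVP, 11.9 kcal/mol at ωB97X-D/def2-SVP and 15.1 kcal/mol at ωB97M-V/def2-TZVP. On the basis-set side, in electronic energy in the gas phase, the change from B3LYP-D3(BJ)/def2-SVP to B3LYP-D3(BJ)/6-31G(d)//B3LYP-D3(BJ)/def2-SVP moves the barrier, counted from the separated molecules, by 0.5 kcal/mol: the two values count as about the same. In electronic energy in the gas phase, the change from B3LYP-D3(BJ)/def2-SVP to B3LYP-D3(BJ)/def2-TZVP//B3LYP-D3(BJ)/def2-SVP raises the barrier, counted from the separated molecules, by 3.9 kcal/mol. On the functional side, in electronic energy in the gas phase, the change from B3LYP-D3(BJ)/def2-SVP to ωB97X-D/def2-SVP//B3LYP-D3(BJ)/def2-SVP raises the barrier, counted from the separated molecules, by 5.2 kcal/mol.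

Solvent models come last. At B3LYP-D3(BJ)/def2-SVP, in electronic energy, a conductor-like polarizable continuum model of toluene in place of the gas phase moves the barrier, counted from the separated molecules, by 0.3 kcal/mol: the two values count as about the same. Then, at B3LYP-D3(BJ)/def2-SVP, in electronic energy, the SMD (solvation model based on density) continuum model of toluene in place of the gas phase moves the barrier, counted from the separated molecules, by 0.6 kcal/mol: the two values count as about the same. Next, at B3LYP-D3(BJ)/def2-SVP, in electronic energy, a conductor-like polarizable continuum model of acetonitrile in place of the gas phase moves the barrier, counted from the separated molecules, by 0.7 kcal/mol: the two values count as about the same. Finally, at B3LYP-D3(BJ)/def2-SVP, in electronic energy, the SMD (solvation model based on density) continuum model of acetonitrile in place of the gas phase lowers the barrier, counted from the separated molecules, by 1.4 kcal/mol.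

That leaves the ring at the end of the step. The path shows a reaction energy that comes to -35.0 kcal/mol in electronic energy between the minima at the two ends of the path at B3LYP-D3(BJ)/def2-SVP in the gas phase. The same path shows a reaction energy that comes to -38.8 kcal/mol in electronic energy between the minima at the two ends of the path at ωB97M-V/def2-TZVP//B3LYP-D3(BJ)/def2-SVP in the gas phase. The separated molecules show a reaction energy that comes to -48.1 kcal/mol in electronic energy between the separate, relaxed molecules of the two sides at ωB97M-V/def2-TZVP//B3LYP-D3(BJ)/def2-SVP in the gas phase. The blind forecast of -34.0 kcal/mol for the reaction energy in electronic energy between the separate, relaxed molecules of the two sides at ωB97M-V/def2-TZVP//B3LYP-D3(BJ)/def2-SVP in the gas phase lies 14.1 kcal/mol over the calculated value.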